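`C[C:7](/[CH:3]=[C:1](/c1cccnc1)[CH:4]=[CH2:6])=[C:9]=O`

Groups at the reacting atoms, straight off the drawing: a methyl group on C7, a pyridine ring on C1, and a terminal methylene at C6, all in `C[C:7](/[CH:3]=[C:1](/c1cccnc1)[CH:4]=[CH2:6])=[C:9]=O>>C[C:7]1=[CH:3][C:1](c2cccnc2)=[CH:4][CH2:6][C:9]1=O`. As drawn, from left to right, this step is a six-electron ring closure of a dienylketene to a cyclohexa-2,4-dienone. The reactant is one open chain, so a single molecule goes in and a single molecule comes out. Along that chain, the oxygen is double-bonded to C9 and C9 is double-bonded to C7; these two cumulated double bonds make up the ketene end. C7 is bonded to C3, C3 is double-bonded to C1, C1 is bonded to C4, and C4 is double-bonded to C6. C9 bears no hydrogen. C3 and C4 each bear one hydrogen, and C6 bears two. The pyridine ring is joined to C1 through the ring carbon meta to the ring nitrogen. Neither that ring nor the methyl group has a bond on the list of changes. The two chain ends are C9 and C6. C9-C6 forms, and no bond breaks. The five chain bonds between those ends all change order: C9-C7 drops to a single bond, C7-C3 rises to a double bond, C3-C1 drops to a single bond, C1-C4 rises to a double bond, and C4-C6 drops to a single bond. The product has a new six-membered carbocycle, in which C9 is a ring ketone carbon and C6 a ring methylene, with the methyl group still on C7 and the pyridine ring still on C1. Geometries from B3LYP-D3(BJ)/def2-SVP; on them electronic energies in the gas phase, barriers from the minimum at the reactant end of the path. The barrier of this step: 6.5 kcal/mol at B3LYP-D3(BJ)/def2-SVP; 10.1 kcal/mol at ωB97M-V/def2-TZVP; the move, +3.6 kcal/mol. Among the 56 steps of its class computed alike the median move is +3.7 kcal/mol; between +3.3 kcal/mol and +3.9 kcal/mol lie eight of ten: this step lies inside that span. For a next step of this class computed alike: add the class's median to the barrier at B3LYP-D3(BJ)/def2-SVP and allow for 0.4 kcal/mol: in eight of ten or more of these steps the sum lay that near the barrier at ωB97M-V/def2-TZVP. For this step too the sum came within the allowance: 10.2 kcal/mol, 0.1 kcal/mol from its barrier at ωB97M-V/def2-TZVP; without the median added the miss is 3.6 kcal/mol; this step is itself among the 56 steps counted.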